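In the drawn reaction `O=S(c1c(cc(c(c1)Cl)NC[C@@]1(CCC[N:2]1CCC[CH2:8][Br:7])Cc1ccccc1)F)(Nc1nccs1)=O>>C1CC[N+:2]2([C@]1(Cc1ccccc1)CNc1c(cc(c(F)c1)S(Nc1nccs1)(=O)=O)Cl)[CH2:8]CCC2.[Br-:7]`, the reacting atoms are the ring nitrogen N2 and the terminal methylene carbon C8, which bears the bromine Br7. N2 carries three carbon substituents and no hydrogen: a ring methylene, the four-carbon chain terminated by C8, and a ring carbon. That ring carbon also has no hydrogen; it bears a benzyl group and a methylene linked through a secondary amine to an aryl ring. The aryl ring carries chlorine, fluorine and a sulfonamide group joined to a thiazole ring. Three methylene groups separate N2 from C8 in the chain.

The change drawn is a displacement of bromide by an amine of the same chain, which closes a ring. N2-C8 forms and C8-Br7 breaks in the same step. The organic product holds two five-membered rings that share one nitrogen atom, and this nitrogen bears a formal positive charge and four carbon substituents. The second product is bromide ion.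

How long are the two changing bonds in the three structures? The calculation finds C8-Br7 measuring 1.95 Å in the path's first minimum, and N2-C8 measuring 1.52 Å at the path's end. The geometry in between has 1.98 Å for N2-C8 and 2.55 Å for C8-Br7 in the transition state. Here GFN2-xTB supplied the Wiberg bond orders. What are the values for the two changing bonds? The computed structure has N2-C8 with a bond order of 0.37 at the saddle point and C8-Br7 with a bond order of 0.51.

How high is the barrier, and where does the step end? The energies and structures were computed with OrbMol v2, which is a neural network potential. Throughout, the scale is gas-phase electronic energy, from the starting minimum, if nothing else is said. This ring closure has a 28.1 kcal/mol barrier. The step comes with a reaction energy that comes to 8.0 kcal/mol between the minima at either end, with the products still together as an ion pair. One starting conformer underlies the barrier. The potential was built to copy ωB97M-V in def2-TZVPD. The reaction energy is uphill only because nothing solvates the ions in the gas phase: in a polar solvent such a ring closure runs downhill, to the ammonium salt.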